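`C1COC([C:1]#[N+:9][S-:6])O1.Clc1cccc([C:8]#[N:3])c1`

I begin with what stays the same. Both reactions start from `C1COC([C:1]#[N+:9][S-:6])O1`. In that molecule C1 is bonded to N9, and N9 is bonded to S6. C1 also carries a five-membered ring with two oxygens, and that ring is untouched in both reactions. The second molecule always brings a cyano group, C8 joined to N3. Two bonds form in both reactions: C1-N3 and S6-C8. So a new ring closes through S6, N9, C1, N3 and C8. Drawn for the 3-chlorophenyl member, the reaction is `C1COC([C:1]#[N+:9][S-:6])O1.Clc1cccc([C:8]#[N:3])c1>>Clc1cccc(-[c:8]2[s:6][n:9][c:1](C3OCCO3)[n:3]2)c1`.

Now the one change. The group on C8 differs. One member uses `[N:3]#[C:8]c1cccc(Cl)c1`, with a 3-chlorophenyl group. The other uses `[N:3]#[C:8]c1ncco1`, with an oxazol-2-yl group. This group sits directly on C8, an atom that gains a bond. Everything else is identical.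

I write down what is open. What does this swap do to the barrier? How far has each new bond come at each transition state? What do the charges on C8 and S6 do?

I start with the energy, and I fix the terms: what follows is electronic energy at ωB97M-V/def2-TZVP on geometries from B3LYP-D3(BJ)/def2-SVP in the gas phase, with each barrier counted from the separated molecules, wherever nothing else is named. From the 3-chlorophenyl member to the oxazol-2-yl member the barrier in electronic energy above the separated molecules at ωB97M-V/def2-TZVP//B3LYP-D3(BJ)/def2-SVP in the gas phase goes down by 3.0 kcal/mol, from 5.1 kcal/mol to 2.1 kcal/mol. I also want the same pair at the level of the geometries. The barrier in electronic energy above the separated molecules at B3LYP-D3(BJ)/def2-SVP in the gas phase for the 3-chlorophenyl member, 0.9 kcal/mol, is higher than that for the oxazol-2-yl member, -1.3 kcal/mol.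

Now I look inside the two transition states. By bond order is meant the Wiberg bond order in the IAO basis, by charge the IAO charge, at B3LYP-D3(BJ)/def2-SVP. The group stands on C8. The next bond to ask about is S6-C8. How far has it come in each member? The two members are about the same in the share of its change in bond order that S6-C8 has made, the charge on C1 and the charge on N3, all at the transition state.

Then I turn to C1-N3, at the other end of the new ring. How far has this one come? The share of its change in bond order that C1-N3 has made at the transition state of the oxazol-2-yl member, 16%, is smaller than that at the transition state of the 3-chlorophenyl member, 22%. Which of the two new bonds has come further in the 3-chlorophenyl member? At the transition state of the 3-chlorophenyl member, C1-N3 and S6-C8 are about equally far along. Where do the two transition states stand on the path? The transition state is early in both members.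

Where does each step end? The reaction energy in electronic energy between the separate, relaxed molecules of the two sides at ωB97M-V/def2-TZVP//B3LYP-D3(BJ)/def2-SVP in the gas phase for the oxazol-2-yl member, -66.6 kcal/mol, is lower than that for the 3-chlorophenyl member, -62.2 kcal/mol.

That leaves the charges. I take C8, the atom that holds the group. The charge on C8 at the transition state of the oxazol-2-yl member, 0.09 e, is more negative than that at the transition state of the 3-chlorophenyl member, 0.13 e. Then I take S6, its partner in the new bond. The charge on S6 at the transition state of the oxazol-2-yl member, 0.05 e, is more positive than that at the transition state of the 3-chlorophenyl member, -0.03 e.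

Does the charge on S6 go along with the barrier here?

In this pair the lower barrier in electronic energy above the separated molecules at ωB97M-V/def2-TZVP//B3LYP-D3(BJ)/def2-SVP in the gas phase goes with the more positive charge on S6 at the transition state.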